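`CC(=O)[C:7]#[N+:1][O-:2].CS/[CH:3]=[CH:6]/C`

Two bonds have to be made here, C7-C6 and O2-C3, and each of them joins one molecule to the other. No bond has to be cut outright. C6-C3 drops to a single bond. C7-N1 goes from a triple bond to a double bond as drawn. N1-O2 is drawn as a single bond on both sides of the arrow.

The molecule that supplies C7, N1 and O2 is `CC(=O)[C:7]#[N+:1][O-:2]`, a nitrile oxide. C7 is bonded to N1 and to the carbonyl carbon of an acetyl group. N1 carries a formal positive charge and O2 a formal negative charge. The other molecule, `CS/[CH:3]=[CH:6]/C`, is an alkene with one hydrogen on each alkene carbon. C3 carries a methylthio group, joined through sulfur, and C6 carries a methyl group. As drawn, those two groups stand on opposite sides of the double bond. That puts sulfur directly on one reacting carbon, a methyl carbon directly on a second, and the acetyl carbonyl carbon directly on a third.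

The product, `CS[C@H:3]1[O:2][N:1]=[C:7](C(C)=O)[C@@H:6]1C`, is an isoxazoline, a neutral five-membered ring holding one oxygen, one nitrogen and three carbons. Going round it, the atoms run C3, O2, N1, C7, C6 and back to C3. The formal charges on N1 and O2 are gone. The methylthio group ends up on C3, the ring carbon bonded to O2, so C3 bears both sulfur and oxygen. The acetyl group stays on C7, the ring carbon double-bonded to N1, and lies outside the ring, its carbonyl drawn the same on both sides of the arrow. The methyl group stays on C6, the ring carbon between C7 and C3. C3 and C6 each keep one hydrogen, and both are stereocentres in the product as drawn.

This reaction's class has a card, which rests on 30 reactions of our own computing; each is, as drawn, a 1,3-dipolar cycloaddition of a nitrile oxide to an alkene, and has a path that joins its two ends; all of them pair a nitrile oxide with an (E)-1,2-disubstituted alkene, come from parent structures in which the group on the nitrile oxide's carbon and the (E) group across the double bond from the methyl group are varied, and have 9 to 11 non-hydrogen atoms in all. A barrier counts from the separated molecules; all energies are electronic, at ωB97M-V/def2-TZVP//B3LYP-D3(BJ)/def2-SVP in the gas phase. On the card the middle eight tenths of the barriers run from 8.8 kcal/mol to 14.7 kcal/mol, around a median of 11.7 kcal/mol. As an estimate for a member left out, the median of the others has a mean absolute error of 2.4 kcal/mol; for 43% of the members it lies within two kcal/mol. For this reaction the estimate, the median of the other members, is 11.9 kcal/mol. Its calculated barrier is 7.5 kcal/mol. This barrier lies under the lower end of the span in which eight of ten of the card's barriers lie. The estimate missed by 4.4 kcal/mol, too high; that is larger than the card's mean error of 2.4 kcal/mol. At the saddle point, C7-C6: between 2.12 Å and 2.23 Å in eight of ten of the card's reactions, 2.20 Å by the card's estimate, 2.19 Å in the calculation; O2-C3: between 2.19 Å and 2.61 Å in eight of ten of the card's reactions, 2.38 Å by the card's estimate, 2.78 Å in the calculation. The saddle point is early, judged by how far the bond changes have come.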